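`COC(=O)[C@@H]1[C@@H]([N+](=O)[O-])[C@:2]2(C)[N:7]=[CH:3][C@H:6]1[N:8]=[N:1]2`

Start with the two bridgehead atoms, C2 and C6. C2 bears a methyl group and no hydrogen; its four neighbours are the methyl carbon, N1, N7 and a carbon that carries the nitro group. C6 has as neighbours its hydrogen, N8, C3 and a carbon that carries the methyl ester group. Three bridges of two atoms each join C2 and C6. In one, N1 and N8 are joined by a double bond, with N1 on C2 and N8 on C6. In the second, N7 and C3 are joined by a double bond, with N7 on C2 and C3 on C6. The third bridge is the pair of carbons with the nitro and ester groups.

The reaction as drawn is `COC(=O)[C@@H]1[C@@H]([N+](=O)[O-])[C@:2]2(C)[N:7]=[CH:3][C@H:6]1[N:8]=[N:1]2>>COC(=O)[C@@H]1[C@@H]([N+](=O)[O-])[C:2](C)=[N:7][CH:3]=[CH:6]1.[N:8]#[N:1]`. The step drawn here, read from left to right, is a retro-Diels-Alder loss of dinitrogen from the bicyclic adduct of an azine and an alkene.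

Two bonds break, C2-N1 and N8-C6, and the pair N1 and N8 leaves as dinitrogen. In the ring that remains, C2-N7 rises to a double bond, C6-C3 rises to a double bond and C3-N7 drops to a single bond. N1-N8 becomes a triple bond. Neither carbon of the third bridge changes a bond in the drawing.

Two conventions come in before the path is followed. The bond orders are of Wiberg's kind, in the IAO basis. The level is B3LYP-D3(BJ)/def2-SVP in the gas phase and the energies are given in electronic energy, unless something else is named; a barrier is counted from the minimum at the reactant end of the path.

Where on the way does the transition state stand? The transition state comes at 25% of the stretch of the path in which the bonds change. C2-N1 and N8-C6 are the bonds to read there. 25% of the way along the stretch of the path in which the bonds change the electronic energy at B3LYP-D3(BJ)/def2-SVP in the gas phase lies 5.8 kcal/mol above the minimum at the reactant end of the path; C2-N1 measures 1.81 Å (bond order 0.58), N8-C6 measures 1.81 Å (0.59). The climb comes out as a barrier of 5.8 kcal/mol at B3LYP-D3(BJ)/def2-SVP in the gas phase, in electronic energy, above the minimum at the reactant end of the path. Beside it stands a barrier of 9.3 kcal/mol at ωB97M-V/def2-TZVP//B3LYP-D3(BJ)/def2-SVP in the gas phase, in electronic energy, above the minimum at the reactant end of the path.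

How far have the two breaking bonds come at the transition state, and is it early or late? At the transition state the two breaking bonds stand, on average, at 36% of their change in bond order; under 40% counts as early and over 60% as late, so it is early; the per cent of the stretch measures something else, the place on the way.

Do C2-N1 and N8-C6 go one after the other, or do they change together? Along the path N8-C6 and C2-N1 change together. N8-C6 and C2-N1 are about equally far along at the transition state. C2-N1 has made half of its change by 34% of the stretch of the path in which the bonds change, and N8-C6 has made half of its change by 34% of that stretch. The path has a single stage.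

What remains of C2-N1 and N8-C6 once the bonds have done their changing? 100% of the way along the stretch of the path in which the bonds change the electronic energy at B3LYP-D3(BJ)/def2-SVP in the gas phase lies 23.8 kcal/mol below the minimum at the reactant end of the path; C2-N1 measures 2.48 Å (bond order 0.05), N8-C6 measures 2.53 Å (0.05). At 100% of that stretch the path is not yet at its end: the energy there lies 13.3 kcal/mol above the minimum at the product end of the path. The calculation gives a -37.1 kcal/mol reaction energy at B3LYP-D3(BJ)/def2-SVP in the gas phase, in electronic energy, between the minima at the two ends of the path.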